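In `C[C:7](=[O:3])[SiH2:1]c1ccc(C#N)cc1>>C[C:7][O:3][SiH2:1]c1ccc(C#N)cc1`, C7 bears a methyl group and a double bond to O3, and its remaining bond runs to Si1, which bears two hydrogens and a benzene ring with a cyano group para to the silicon. The step drawn here, read from left to right, is a 1,2-shift of silicon from carbon to oxygen in an acylsilane. The acyl group of the reactant is an acetyl group, with C7 as its carbonyl carbon. There Si1 and O3 are both bonded to C7 and have no bond to each other. Going to the product, the Si1-O3 bond forms and the Si1-C7 bond breaks. The C7-O3 bond drops to a single bond. O3 then links C7 and Si1 through two single bonds. C7 has two bonds in the product, one to the methyl carbon and one to O3, and carries no hydrogen, so it is drawn as a carbene carbon. Si1 has one carbon neighbour in the product, the ring carbon, and two in the reactant. Reactant and product are isomers, and neither carries a formal charge. A solvent model enters by single points alone, on the geometries optimised in the gas phase; all barriers rest on electronic energies from B3LYP-D3(BJ)/def2-SVP; the zero of every barrier is the reactant at its lowest located minimum. For this step the calculation gives a barrier of 34.8 kcal/mol in the gas phase and of 35.4 kcal/mol in a conductor-like polarizable continuum model of toluene, a shift of +0.6 kcal/mol with the change of medium. Across the 105 steps counted in this class, the shift of the barrier has +0.5 kcal/mol as its median and +0.1 kcal/mol to +0.9 kcal/mol as the span of eight in ten; this step is one of the counted; it lies within that span. Should a further step of the class come up, to get the barrier in the conductor-like model of toluene, add 0.5 kcal/mol to the one in the gas phase; the margin on that is 0.4 kcal/mol, the span's greatest distance from the median; no error of a continuum model is in that margin, only the spread of the shift; the margin of this class is larger than half of its median shift (0.4 kcal/mol against 0.5 kcal/mol): in eight of ten counted steps the barrier shifts the same way, by +0.1 kcal/mol at one end and +0.9 kcal/mol at the other. Taking this step as the case, 34.8 kcal/mol plus 0.5 kcal/mol is 35.3 kcal/mol, beside 35.4 kcal/mol computed in the conductor-like model of toluene, a distance of 0.1 kcal/mol, inside the margin; the barrier in the gas phase, left as it is, lies 0.6 kcal/mol from the value computed in the conductor-like model of toluene. On the same geometries the more reliable ωB97M-V/def2-TZVP gives this step a gas-phase barrier of 26.9 kcal/mol.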